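`C=CC[N+:8](=[CH2:7])[O-:9].CCO[C:5]#[CH:3]>>C=CC[N:8]1[CH2:7][CH:3]=[C:5](OCC)[O:9]1`

`C=CC[N+:8](=[CH2:7])[O-:9].C[C:5]#[CH:3]>>C=CC[N:8]1[CH2:7][CH:3]=[C:5](C)[O:9]1`

Each of the two reactions drawn here, read from left to right, is a 1,3-dipolar cycloaddition of a nitrone to an alkyne.

The single change between the two structures lies on C5 of the alkyne: the ethoxy member carries an ethoxy group there, bonded through its oxygen, and the methyl member carries a methyl group. The nitrone is common to both reactions. In it, N8 bears a formal positive charge, is double-bonded to the methylene carbon C7, and holds a single bond to O9, which bears a formal negative charge; the third substituent on N8 is an allyl group. Each alkyne is terminal, with a hydrogen on C3 and a triple bond from C3 to C5. Two bonds form in each reaction, C7-C3 and O9-C5. C7-N8 drops to a single bond, and C3-C5, triple in the alkyne, is a double bond in the product. As drawn, no bond breaks outright. The changed group therefore stands directly on a reacting atom, C5, which gains the bond to O9. The allyl double bond takes no part as drawn. Each product is a neutral five-membered ring running through N8, C7, C3, C5 and O9, with the allyl group on N8 and the ethoxy or methyl group on C5.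

The barriers are told in electronic energy, in the gas phase; a barrier means, for both members, the height above the separated molecules; at 1.0 kcal/mol or less a gap counts as too close to call; each structure is the one optimised at B3LYP-D3(BJ)/def2-SVP, whatever the level of its energy. At B3LYP-D3(BJ)/def2-SVP the barrier is 4.3 kcal/mol for the ethoxy member and 7.7 kcal/mol for the methyl member; between the two lies a gap of 3.4 kcal/mol, the ethoxy member being the lower. At B3LYP-D3(BJ)/def2-TZVP one finds a barrier of 9.3 kcal/mol for the ethoxy member and of 11.8 kcal/mol for the methyl member: the ethoxy member has the lower one, by 2.5 kcal/mol. The ethoxy member's barrier moves by +5.0 kcal/mol from B3LYP-D3(BJ)/def2-SVP to B3LYP-D3(BJ)/def2-TZVP, the methyl member's by +4.1 kcal/mol; with its sign, as the methyl member's barrier less the ethoxy member's, the gap reads +3.4 kcal/mol and then +2.5 kcal/mol: a move of 0.9 kcal/mol. Among 266 counted pairs that 274 reactions of the class form, 4.9 kcal/mol is the median size of a barrier's move and 0.4 kcal/mol that of a gap's; eight of ten gaps move by 0.8 kcal/mol or less; of the 183 pairs whose gap is called at B3LYP-D3(BJ)/def2-SVP, the order is kept at B3LYP-D3(BJ)/def2-TZVP by 165, turned round by none and too close to call for 18; the count holds this pair too. Where a further pair of the class comes in, the estimate of the gap at B3LYP-D3(BJ)/def2-TZVP is the gap at B3LYP-D3(BJ)/def2-SVP, to within 0.8 kcal/mol in eight cases of ten; a barrier by itself moves by 4.9 kcal/mol in the median, at least twice as far as a gap (0.4 kcal/mol); the 0.8 kcal/mol comes from the spread of the gaps' moves and holds nothing of the error of either level. This pair's own move of the gap, 0.9 kcal/mol, lies beyond the 0.8 kcal/mol of eight in ten; the order of the two holds, with the ethoxy member the lower at B3LYP-D3(BJ)/def2-SVP as at B3LYP-D3(BJ)/def2-TZVP.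

How often such an estimate holds was counted on some computed cases of the class; for further cases it may hold less often.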